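`Fc1c(F)c(F)c([C:6]#[N+:4][S-:1])c(F)c1F.C[C:2]#[C:9]CO>>C[c:2]1[c:6](-c2c(F)c(F)c(F)c(F)c2F)[n:4][s:1][c:9]1CO`

`Fc1c(F)c(F)c([C:6]#[N+:4][S-:1])c(F)c1F.C[C:2]#[C:9]Br>>C[c:2]1[c:6](-c2c(F)c(F)c(F)c(F)c2F)[n:4][s:1][c:9]1Br`

Each of the two reactions drawn here, read from left to right, is a 1,3-dipolar cycloaddition of a nitrile sulfide to an alkyne.

The single change: the group on C9. The hydroxymethyl member has a hydroxymethyl group there, a methylene carbon carrying a hydroxyl, and the bromo member has a bromine atom. C9 is a reacting atom, so the varied group sits directly on an atom that gets a new bond.

The nitrile sulfide, `Fc1c(F)c(F)c([C:6]#[N+:4][S-:1])c(F)c1F`, is the same molecule in both members: a chain of C6, N4 and S1, with C6 triply bonded to N4, a positive formal charge on N4, a negative one on S1, and a pentafluorophenyl ring on C6. The alkyne partners are `C[C:2]#[C:9]CO` and `C[C:2]#[C:9]Br`. In each, C2 is triply bonded to C9 and carries a methyl group.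

Same bond changes for both members: two bonds form, C6-C2 and S1-C9. No bond breaks, and the nitrogen-sulfur bond stays in place. The C6-N4 and C2-C9 triple bonds end up as ring bonds.

Each product is an isothiazole, a five-membered ring. Around it run S1, N4, C6, C2 and C9, with the pentafluorophenyl ring still on C6, the methyl group still on C2, and the hydroxymethyl group or the bromine still on C9.

The energies at both levels rest on the geometries optimised at B3LYP-D3(BJ)/def2-SVP; electronic energy and the gas phase apply to every barrier here; for either member a barrier is the height above the separated molecules; gaps of 1.0 kcal/mol or less are left uncalled.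

At M06-2X/def2-TZVP the barrier is 12.8 kcal/mol for the hydroxymethyl member and 16.0 kcal/mol for the bromo member; the gap is 3.2 kcal/mol, and the lower barrier is the hydroxymethyl member's.

The hydroxymethyl member's barrier stands at 10.6 kcal/mol and the bromo member's at 13.5 kcal/mol at ωB97M-V/def2-TZVP: the two lie 2.9 kcal/mol apart, and the hydroxymethyl member has the lower barrier.

The hydroxymethyl member's barrier moves by -2.2 kcal/mol from M06-2X/def2-TZVP to ωB97M-V/def2-TZVP, the bromo member's by -2.5 kcal/mol; taken as the bromo member's barrier less the hydroxymethyl member's, the gap is +3.2 kcal/mol at M06-2X/def2-TZVP and +2.9 kcal/mol at ωB97M-V/def2-TZVP, a move of 0.3 kcal/mol.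

For the 394 pairs counted in this class, which 307 reactions make up, 1.9 kcal/mol is the median size of a barrier's move and 0.1 kcal/mol that of a gap's; eight of ten gaps move by 0.4 kcal/mol or less; of the 146 pairs whose gap is called at M06-2X/def2-TZVP, the order at ωB97M-V/def2-TZVP is the same in 120, the reverse in none and too close to call in 26; this pair is among those counted.

If a further pair of this class is in question, take the gap at M06-2X/def2-TZVP as the estimate of the gap at ωB97M-V/def2-TZVP, usually to within 0.4 kcal/mol; against a gap's 0.1 kcal/mol, a barrier's own median move is 1.9 kcal/mol: twice as much or more; what is counted is what the change of level does to a pair's gap, not the error of either level.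

This pair's own move of the gap, 0.3 kcal/mol, lies within the 0.4 kcal/mol that covers eight cases of ten; the hydroxymethyl member has the lower barrier at M06-2X/def2-TZVP and at ωB97M-V/def2-TZVP alike: the order holds.

How often such an estimate holds was counted on some computed cases of the class; for further cases it may hold less often.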